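Bonds to settle for `C[C:4]#[C:9]C.c1coc(O[BH:2]Oc2ccco2)c1>>C/[C:4](=[CH:9]\C)[B:2](Oc1ccco1)Oc1ccco1`: C4-B2 and C9-H2 are new on the right, and B2-H2 is gone from the left. That makes two bonds formed and one broken.

The step drawn here, read from left to right, is a hydroboration of an alkyne by a free monomeric borane, boron and hydrogen adding to one side over four centres.

Left side, two molecules. The alkyne is a chain of four carbons with the triple bond C4-C9 in the middle, and C4 and C9 each carry one methyl group. Nothing in the drawing tells C4 from C9; only the labels do that. The borane is B2 with its hydrogen H2 and two furyloxy groups. Each of these groups is tied to B2 through an oxygen atom, and that oxygen is attached to a furan ring at the carbon next to the ring oxygen. Each furan is a five-membered ring of four carbons and one oxygen. B2 has three bonds on this side.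

Right side, one molecule, an alkenylborane. C4-C9 is a double bond here. C4 has B2 as its new partner. C9 has the former H2, and it had no hydrogen on the left. B2 has C4 where H2 stood, which again makes three bonds at boron. The drawing fixes the geometry of the double bond: the two methyl groups stand on one side of C4-C9, and B2 and H2 stand on the other.

In this class two molecules become one; the two reaction energies told here are taken between the separate, relaxed molecules of the two sides, as the product side's energy less the reactant side's; everything here is at B3LYP-D3(BJ)/def2-SVP in the gas phase, the geometries and harmonic frequencies too; free energies are for ideal gases at 298.15 K, each species at 1 atm. A correction of +14.6 kcal/mol leads from this step's reaction energy of -46.4 kcal/mol in electronic energy to -31.8 kcal/mol in free energy. Two molecules end as one, so free motion has turned into vibration: the entropy term alone comes to +11.8 kcal/mol; the rest of the correction, +2.8 kcal/mol, is zero-point energy and thermal enthalpy. For the 22,021 computed steps of whatever class in which two molecules become one, the largest with 28 non-hydrogen atoms, the correction has a median of +18.1 kcal/mol, and four in five lie between +16.1 kcal/mol and +19.7 kcal/mol; for a similar step of a class not counted here: add 18.1 kcal/mol to its electronic reaction energy; margin 2.0 kcal/mol. That count is mostly of cycloadditions, though, and a whole class of any kind can lie outside its margin, often at about 15 kcal/mol. Narrowed to this class (104 counted steps) the median correction is +15.4 kcal/mol and four in five fall between +13.8 kcal/mol and +16.6 kcal/mol; the step told here stands inside that range. Knowing the class sharpens the estimate: add 15.4 kcal/mol to the electronic reaction energy of a further step to reach the one in free energy, margin 1.6 kcal/mol, as far as that range reaches from the median; a margin here is on the correction alone, not on the reaction energy's own accuracy. Worked on this step, the rule by the count of molecules gives -28.3 kcal/mol; computed: -31.8 kcal/mol; 3.5 kcal/mol apart, outside the count's margin of 2.0 kcal/mol. With the class's median instead, -46.4 kcal/mol plus 15.4 kcal/mol makes -31.0 kcal/mol, 0.8 kcal/mol away from the computed -31.8 kcal/mol, inside the class's margin of 1.6 kcal/mol; of the two the class's rule lands nearer.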